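`CC[C:9]#[C:1][CH2:2][O:5][S:7]C(C)(C)C`

Which bonds have to be made and broken, among C9, S7, C2 and O5, in `CC[C:9]#[C:1][CH2:2][O:5][S:7]C(C)(C)C>>CC[C:9](=[C:1]=[CH2:2])[S@:7](C(C)(C)C)=[O:5]`?

As drawn, from left to right, this step is a [2,3]-sigmatropic rearrangement of a propargylic sulfenate to an allenyl sulfoxide.

C9-S7 is the new bond on the product side, and C2-O5 is gone.

What does the reactant look like around those atoms? It is an open chain. C9 and C1 are joined by a triple bond. C9 carries an ethyl group, and C1 carries the methylene carbon C2. C2 is bonded to O5, O5 is bonded to S7, and S7 carries a tert-butyl group.

What does the product look like? It is an open chain as well, with the three carbons C9, C1 and C2 in a row, joined by two double bonds. C2 is a terminal methylene end with two hydrogens. C9 bears S7 beside its ethyl group. S7 has three drawn neighbours, namely C9, O5 and the tert-butyl carbon, and the drawing fixes its configuration.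

What happens to the other bonds of the reacting atoms? C9-C1 is triple in the reactant and double in the product. C1-C2 rises to a double bond, and O5-S7 rises to a double bond.

What do the reacting atoms form at the transition state? C9, C1, C2, O5 and S7 make a ring of five atoms.

By reaction energy is meant the difference between the reactant and the product, each at its lowest located minimum; the comparison is of electronic energies in the gas phase; both levels are run on one set of geometries, from B3LYP-D3(BJ)/def2-SVP.

At B3LYP-D3(BJ)/def2-SVP this step's reaction energy is 2.9 kcal/mol; at B3LYP-D3(BJ)/def2-TZVP it is -7.1 kcal/mol; the shift is -10.0 kcal/mol; the reaction energy's sign turns between the two levels.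

Within the class, over 138 counted steps, the median shift is -11.8 kcal/mol, with eight of ten between -13.0 kcal/mol and -11.2 kcal/mol; among those counted, this step lies over that span.

For a further step in this class, take 11.8 kcal/mol off the value at B3LYP-D3(BJ)/def2-SVP, and the result estimates that step's reaction energy at B3LYP-D3(BJ)/def2-TZVP, allowing 1.2 kcal/mol (how far that span reaches from its median); that margin is on the change of level alone.

Worked on this step, 2.9 kcal/mol less 11.8 kcal/mol makes -8.9 kcal/mol, where B3LYP-D3(BJ)/def2-TZVP gives -7.1 kcal/mol; the two values lie 1.8 kcal/mol apart, outside the margin; without the median shift the two values lie 10.0 kcal/mol apart.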